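Begin with the drawing and nothing beyond it: `COC[N:7]=[N+:1]=[N-:9].C[C:4](C(=O)C(F)(F)F)=[CH2:8]>>COC[N:7]1[N:1]=[N:9][C@:4](C)(C(=O)C(F)(F)F)[CH2:8]1`. N7 carries the methoxymethyl group, N1 stands in the middle of the nitrogen chain with a formal positive charge, and N9 is the bare end with a formal negative charge. On the other molecule, C8 is a methylene end, while C4 bears a methyl group and a carbonyl group whose carbon holds the trifluoromethyl group. The step drawn here, read from left to right, is a 1,3-dipolar cycloaddition of an azide to an alkene.

The drawn product settles what has to happen to the bonds. N7-C8 is a new bond and N9-C4 is a new bond, and a ring of five atoms closes. C8-C4 drops to a single bond, and N7-N1 drops to a single bond. At the transition state the carbonyl group on C4 is s-cis: its oxygen lies on the same side of its bond to C4 as the double bond C8-C4.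

What the drawing cannot tell is how high the barrier stands, and a careful reader asks what that word even refers to. Counted from where? In which kind of energy? At which level, and on which geometry? Those terms have to be fixed before a figure means anything: energies are given in electronic energy at ωB97M-V/def2-TZVP//B3LYP-D3(BJ)/def2-SVP in the gas phase, unless something else is named, and a barrier is counted from the separated molecules. On those terms the saddle point carries a barrier in electronic energy above the separated molecules at ωB97M-V/def2-TZVP//B3LYP-D3(BJ)/def2-SVP in the gas phase that comes to 15.2 kcal/mol.

Does that figure survive a change of level? With the saddle point and the minima on both sides kept as optimised at B3LYP-D3(BJ)/def2-SVP, the barrier in electronic energy above the separated molecules in the gas phase comes to 7.8 kcal/mol at B3LYP-D3(BJ)/def2-SVP, 14.1 kcal/mol at B3LYP-D3(BJ)/def2-TZVP, 7.3 kcal/mol at PBE0-D3(BJ)/def2-SVP, 12.8 kcal/mol at PBE0-D3(BJ)/def2-TZVP and 15.2 kcal/mol at ωB97M-V/def2-TZVP.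

What has to be known next is each shift against the level that supplied the geometries. One change keeps the functional and alters the basis set: in electronic energy in the gas phase, the change from B3LYP-D3(BJ)/def2-SVP to B3LYP-D3(BJ)/def2-TZVP//B3LYP-D3(BJ)/def2-SVP raises the barrier, counted from the separated molecules, by 6.3 kcal/mol. Another keeps the basis set and alters the functional: in electronic energy in the gas phase, the change from B3LYP-D3(BJ)/def2-SVP to PBE0-D3(BJ)/def2-SVP//B3LYP-D3(BJ)/def2-SVP moves the barrier, counted from the separated molecules, by 0.5 kcal/mol, which counts as about the same. A third alters both: in electronic energy in the gas phase, the change from B3LYP-D3(BJ)/def2-SVP to PBE0-D3(BJ)/def2-TZVP//B3LYP-D3(BJ)/def2-SVP raises the barrier, counted from the separated molecules, by 5.0 kcal/mol.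

One question remains: where does the step lead? The step ends with a reaction energy of -17.8 kcal/mol in electronic energy between the minima at the two ends of the path at B3LYP-D3(BJ)/def2-SVP in the gas phase. The path shows a reaction energy of -22.3 kcal/mol in electronic energy between the minima at the two ends of the path at ωB97M-V/def2-TZVP//B3LYP-D3(BJ)/def2-SVP in the gas phase.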